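Which bonds change in the step drawn here, and how high is its barrier?

In `O=[C:9]1[CH:5]=[C:7](c2ccccc2)[C@@H:4]1C(F)(F)F>>O=[C:9]=[CH:5]/[C:7](c1ccccc1)=[CH:4]\C(F)(F)F`, a phenyl group sits on C7, while a trifluoromethyl group and one hydrogen sit on C4, and these two carbons are neighbours in the ring. The step drawn here, read from left to right, is an electrocyclic ring opening of a cyclobutenone to a vinylketene.

The reactant holds a ring of four carbon atoms: C9, C5, C7 and C4. C9 is the carbonyl carbon and bears the oxygen outside the ring. C5 bears one hydrogen and is joined to C7 by the one carbon-carbon double bond of the ring. C4 is the saturated ring carbon and a stereocentre, and its four substituents are hydrogen, the trifluoromethyl group, C7 and C9.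

Four bonds change in this one step, and all four belong to the ring. C9-C4 breaks, and with it the ring is lost. C9-C5 rises to a double bond. C7-C4 rises to a double bond. C5-C7 drops to a single bond. No new sigma bond joins two atoms that were apart in the reactant, and no hydrogen moves.

The product is an open chain. New in it are the ketene unit, in which C9 bears the oxygen and C5 through two double bonds, and the alkene between C7 and C4. As drawn, this alkene carries the phenyl group on C7 and the trifluoromethyl group on C4 on opposite sides, and C4 is now a trigonal carbon bearing one hydrogen.

The geometries come from B3LYP-D3(BJ)/def2-SVP; the barriers, electronic energies in the gas phase, count from the reactant at its lowest located minimum. This step's barrier reads 25.9 kcal/mol at B3LYP/def2-SVP and 25.3 kcal/mol at B3LYP-D3(BJ)/def2-SVP, a move by -0.6 kcal/mol. For that change the class's median is -0.5 kcal/mol over 578 steps computed alike; eight of ten lie between -1.3 kcal/mol and +0.1 kcal/mol; this step lies inside that span. The class's median move, -0.5 kcal/mol, is small: what counts on a next step of this class computed alike is the allowance: the barrier at B3LYP/def2-SVP with the median added came within 0.8 kcal/mol of the barrier at B3LYP-D3(BJ)/def2-SVP in eight of ten or more of these steps. On this step itself 25.9 kcal/mol with the median added gives 25.4 kcal/mol, 0.1 kcal/mol from the 25.3 kcal/mol at B3LYP-D3(BJ)/def2-SVP: within that allowance.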